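`C[C@H:6]1[CH:3]=[C:7](c2cccc(Cl)c2)[CH2:2][N:8]=[N:9]1>>C/[CH:6]=[CH:3]\[C:7](c1cccc(Cl)c1)=[CH2:2].[N:8]#[N:9]`

`C[C@@H:6]1[CH:3]=[C:7](C(=O)C(F)(F)F)[CH2:2][N:8]=[N:9]1>>C/[CH:6]=[CH:3]\[C:7](C(=O)C(F)(F)F)=[CH2:2].[N:8]#[N:9]`

The pair shown is made of two reactions of a single class: each time, from left to right as drawn, a retro-Diels-Alder loss of dinitrogen from a 3,6-dihydropyridazine to a diene.

In both reactions the left-hand side is one molecule, a six-membered ring containing one carbon-carbon double bond and two adjacent nitrogen atoms joined by a double bond. The right-hand side is two separate molecules, an open-chain diene and dinitrogen. The labelled atoms play the same parts in the 3-chlorophenyl member and the trifluoroacetyl member. C6-N9 breaks and C2-N8 breaks, which opens the ring and leaves N8 and N9 as a molecule of their own. N8-N9 rises to a triple bond. C6-C3 rises to a double bond, and C7-C2 rises to a double bond as well. C3-C7 drops to a single bond. One group is changed: C7 bears a 3-chlorophenyl group in the 3-chlorophenyl member, joined through a ring carbon, and a trifluoroacetyl group in the trifluoroacetyl member, joined through its carbonyl carbon. On the left-hand side the group stands on C7, an atom of both C3-C7 and C7-C2 and the neighbour of C2, which loses its bond to N8. On the right-hand side it stands on the same atom, now an inner carbon of the diene between C3 and C2.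

Either member's reaction energy is a difference between the separate, relaxed molecules of the two sides: right-hand side less left-hand side; lower means more negative or less positive, and a lower member is named only where the two differ by more than 1.0 kcal/mol; neither the kind of energy nor the medium changes: each number is an electronic reaction energy in the gas phase; reactants and products keep the structures optimised at B3LYP-D3(BJ)/def2-SVP, at whichever level their energy is computed.

At B3LYP/def2-SVP the reaction energy of the 3-chlorophenyl member is -30.8 kcal/mol and that of the trifluoroacetyl member -31.2 kcal/mol; neither is named as the lower, since 0.4 kcal/mol is too close to call.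

The 3-chlorophenyl member has a reaction energy of -28.5 kcal/mol at B3LYP-D3(BJ)/def2-SVP, the trifluoroacetyl member one of -26.9 kcal/mol: a difference of 1.6 kcal/mol, and the 3-chlorophenyl member lies lower.

The difference, the trifluoroacetyl member's reaction energy less the 3-chlorophenyl member's, is what a formal exchange would cost or give: the trifluoroacetyl member's reaction forwards together with the 3-chlorophenyl member's backwards.

The shifts from B3LYP/def2-SVP to B3LYP-D3(BJ)/def2-SVP are +2.3 kcal/mol (the 3-chlorophenyl member) and +4.3 kcal/mol (the trifluoroacetyl member); the difference between the two changes by 2.0 kcal/mol, from -0.4 kcal/mol to +1.6 kcal/mol.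

From 253 reactions of this class 315 pairs were formed and counted: this change of level shifts a reaction energy by 4.3 kcal/mol and the difference within a pair by 0.4 kcal/mol, median sizes; in eight pairs out of ten the difference changes by at most 0.9 kcal/mol; of 237 pairs with a lower member at B3LYP/def2-SVP, that member is still the lower at B3LYP-D3(BJ)/def2-SVP in 217, the other one in none, and the call is too close in 20; this pair was itself counted for the class.

Given a further pair from this class, the difference at B3LYP/def2-SVP serves as the estimate at B3LYP-D3(BJ)/def2-SVP, to within 0.9 kcal/mol eight times out of ten; of the 237 ranked pairs the ranking survives in 217; one reaction energy alone shifts by 4.3 kcal/mol in the median, at least double the 0.4 kcal/mol of a difference; the 0.9 kcal/mol reflects how the differences scatter, not how accurate either level is.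

This pair's own difference changes by 2.0 kcal/mol between the two settings, outside the rule's 0.9 kcal/mol; the call is too close at B3LYP/def2-SVP; at B3LYP-D3(BJ)/def2-SVP the lower reaction energy belongs to the 3-chlorophenyl member.

How often such an estimate holds was counted on some computed cases of the class; for further cases it may hold less often.

With the geometries unchanged, a better level, ωB97M-V/def2-TZVP, gives reaction energies of -33.3 kcal/mol for the 3-chlorophenyl member and -33.1 kcal/mol for the trifluoroacetyl member. By those values the two reaction energies are too close to rank.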